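Start with the two molecules as drawn. The ring partner is `O=c1o[cH:3][cH:9][cH:4][c:8]1Cl`, a six-membered lactone ring. C3 is a ring carbon with one hydrogen and sits next to the ring oxygen. C8 carries the chlorine and is joined to the carbonyl carbon. C9 and C4 lie between these two ends. The other partner is `CC(C)(C)[C:2]#[CH:5]`, an alkyne in which C2 carries the tert-butyl group and C5 has only a hydrogen. In the product `CC(C)(C)[C:2]1=[CH:5][C@@H:3]2OC(=O)[C@@:8]1(Cl)[CH:4]=[CH:9]2` there are two new bonds: C8-C2 forms and C3-C5 forms. Nothing breaks as drawn. The lactone unit ends up as a bridge across the new ring, and C8 now has four non-hydrogen neighbours.

What would one expect from these drawings alone? The forecaster reasoned that two bonds forming with none breaking should give one continuous event through one transition state. It reasoned that C3-C5 joins the two open carbons, a ring methine and the terminal alkyne carbon. The forecaster thought that C8-C2 joins a carbon already bearing chlorine to the carbon with the tert-butyl group, so that this contact should be delayed. C3-C5 was therefore expected to change before C8-C2. The forecaster argued that the alkyne has no activating group and that the lactone ring would have to pucker, so the climb should be that of a thermally demanding cycloaddition. The transition state was expected to be central, midway between the complex and the bicyclic product.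

Now the path itself, with two conventions stated beforehand. On energies, unless something else is named, an energy here is an electronic energy at B3LYP-D3(BJ)/def2-SVP in the gas phase, and a barrier is counted from the complex of the two partners. On bonding, bond orders are Wiberg bond orders in the IAO basis.

The thing to look at near the reactant end is how far apart the two carbon pairs stand: at 2% of the stretch of the path in which the bonds change the electronic energy at B3LYP-D3(BJ)/def2-SVP in the gas phase is 14.4 kcal/mol above the complex of the two partners, with C8-C2 at 2.95 Å (bond order 0.03), C3-C5 at 2.46 Å (0.08).

Next comes the top of the profile. The calculation gives a barrier of 25.3 kcal/mol in electronic energy above the complex of the two partners at B3LYP-D3(BJ)/def2-SVP in the gas phase. On the same geometries, the second method yields a barrier of 29.4 kcal/mol in electronic energy above the complex of the two partners at ωB97M-V/def2-TZVP//B3LYP-D3(BJ)/def2-SVP in the gas phase. As for the height, the blind forecast of 24.0 kcal/mol for the barrier in electronic energy above the complex of the two partners at B3LYP-D3(BJ)/def2-SVP in the gas phase lies 1.3 kcal/mol under the calculated value and counts as a hit.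

Where on the path does this top lie? The blind forecast that the transition state would be central does not hold: judged by how far the bond changes have come, the transition state is early.

Beyond the top, the question is what is left to do at each of the two carbon pairs. Here at 73% of the stretch of the path in which the bonds change the electronic energy at B3LYP-D3(BJ)/def2-SVP in the gas phase is 4.8 kcal/mol above the complex of the two partners, with C8-C2 at 2.13 Å (bond order 0.65), C3-C5 at 1.55 Å (0.94).

Do the two bonds change as a pair or in turn? The blind forecast that C3-C5 would change before C8-C2 along the path holds: along the path C3-C5 changes before C8-C2.

One question is left, the number of stages in the path. The forecast that the path would run in one stage holds: the path has a single stage.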